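How high is the barrier when this aryloxide takes a methyl group from bromomethane, and how long are the two changing bonds at the transition state?

Let us begin with what the forecaster had in front of it: the structures and the list of bonds that change, and no number of the calculation. The reaction as drawn is `C1[C@@H]([C@@]2([C@@]3(N1C)C(Nc1ccccc13)=O)CC(=O)N(C2=O)C)c1cccc[c:3]1[O-:7].[CH3:8][Br:9]>>[C@@H]1(c2cccc[c:3]2[O:7][CH3:8])[C@]2(CC(N(C2=O)C)=O)[C@]2(C(=O)Nc3c2cccc3)N(C)C1.[Br-:9]`.

What happens here is a halide displacement at carbon by an aryloxide.

Look at the drawing first. In the substrate, O7 carries the negative charge and is bonded to the ring carbon C3. The bromomethane has three hydrogens and Br9 on C8. Two bonds are listed as changing on the drawn structures: O7-C8 forms and C8-Br9 breaks. In the product, O7 bears the methyl group, and bromide stands alone as an anion.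

The forecaster pictured O7 attacking C8 from the back while bromide leaves. It reasoned that a methyl carbon and a good leaving group would keep the demand of the step low. It judged this nucleophile weaker than a bare alkoxide because its charge was spread into the ring. The forecaster thought that nearby lactam and imide groups would stabilise the oxide, and that those contacts would weaken as charge moved toward bromine. It reasoned that this loss would raise the barrier somewhat. The forecaster expected the saddle point to lie close to the separated partners in electronic energy. It reasoned that joining two species would add an entropy cost to that. It expected an exergonic step, and it reasoned that the transition state should therefore be moderately early. At that saddle point C8-Br9 should be stretched beyond its normal value and O7-C8 should be long.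

Now we can turn to the calculation.

OrbMol v2 (a neural network potential) gave both geometries and energies.

Barriers start from the isolated molecules, in gas-phase free energy (298 K and 1 atm, low modes after Grimme), save where noted.

The height of this step comes out as a barrier of 15.4 kcal/mol. The blind forecast of 12.0 kcal/mol for the barrier came out 3.4 kcal/mol too low. The step as a whole comes to a reaction energy of -6.3 kcal/mol, between the separate, relaxed molecules of both sides. The path began from one starting conformer.

Next comes the geometry. The charges and the Wiberg bond orders stem from GFN2-xTB. The arrangement around the methyl carbon has O7-C8-Br9 at 177° at the saddle. The two bonds on the list carry an O7-C8 bond order of 0.35 in the transition state and a C8-Br9 bond order of 0.55. The ring side of the oxygen shows a C3-O7 bond order of 1.28.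

Take the bromine side of the lengths now. Bromomethane has a C8-Br9 distance of 1.96 Å at the reactant end of the path. Against that stands a C8-Br9 distance of 2.36 Å in the transition state. The forecast of 2.33 Å for C8-Br9 ended up 0.03 Å too short.

On the oxygen side, the new bond shows O7-C8 of length 1.43 Å at the end of the path. Opposite it stands an O7-C8 distance of 2.00 Å in the transition structure. The guess of 2.02 Å for O7-C8 lay 0.02 Å too long. The potential approximates ωB97M-V/def2-TZVPD.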